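The question: how high is the barrier of the step `C[CH2:5]C.CN[CH:8](C)[CH:3]=O>>CN[CH2:8]C.C[CH:5](C)[CH:3]=O`, and where on the path does its saddle point stand?

The forecaster could see the structures, the bonds that change, the level and the medium, and it could see no number of the calculation. Partner A is `C[CH2:5]C`, which bears C5 and H5, and partner B is `CN[CH:8](C)[CH:3]=O`, which bears C3 and C8. C5 is the central carbon of propane and carries H5. C8 carries the methylamino group, a methyl group and the formyl carbon C3. C5-H5 and C3-C8 break, C8-H5 and C5-C3 form, and the reacting atoms C5, H5, C8 and C3 make a ring of four atoms.

The forecaster reasoned that a concerted exchange between saturated carbon centres should be costly. It argued that the four-atom array would keep the migrating hydrogen and the migrating carbon from overlapping well with both neighbours at once. The nitrogen on C8 should help by donating its lone pair into the electron deficiency at C8, and H5 would then arrive there as a hydride. The carbonyl group should make C3 a tolerable electrophile for C5. The forecaster concluded that this polarization would lower the cost only in part, and that the basic mismatch of the four-atom arrangement would remain. It then guessed a figure for the barrier. The forecaster reasoned that one bond to hydrogen and one bond to the acyl carbon would merely be traded for others, and that the step should be close to even in energy. It inferred that the saddle point should sit near the middle of the path. It expected C5-H5 and C3-C8 to be partly broken there, and it guessed a length for each.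

Now to the calculation, where unless something else is named, an energy here is an electronic energy at ωB97M-V/def2-TZVP on geometries from B3LYP-D3(BJ)/def2-SVP in the gas phase, and a barrier is counted from the complex of the two partners. For the whole step it has a -1.8 kcal/mol reaction energy in electronic energy between the minima at the two ends of the path at ωB97M-V/def2-TZVP//B3LYP-D3(BJ)/def2-SVP in the gas phase. The cost of the climb can be split by partner: the 47.0 kcal/mol of electronic energy to distort partner A, the 45.5 kcal/mol of electronic energy to distort partner B and the electronic interaction energy of -16.7 kcal/mol between them add up to the barrier of 75.8 kcal/mol in electronic energy above the separated molecules at B3LYP-D3(BJ)/def2-SVP in the gas phase. The answer to the first part of the question is a barrier of 86.4 kcal/mol in electronic energy above the complex of the two partners at ωB97M-V/def2-TZVP//B3LYP-D3(BJ)/def2-SVP in the gas phase; the blind forecast of 75.0 kcal/mol for the barrier in electronic energy above the complex of the two partners at ωB97M-V/def2-TZVP//B3LYP-D3(BJ)/def2-SVP in the gas phase was 11.4 kcal/mol too low.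

Next, the geometry. For the bond that H5 leaves, the optimised structures have a C5-H5 distance of 1.11 Å at the reactant end of the path and a C5-H5 distance of 1.62 Å at the transition state. The forecast of 1.35 Å for C5-H5 was 0.27 Å too short. The carbon-carbon bond that breaks shows a C3-C8 distance of 1.52 Å at the reactant end of the path and a C3-C8 distance of 2.10 Å at the transition state. The forecast of 2.10 Å for C3-C8 was exactly right, which counts as a hit. The two forming bonds stand at a C8-H5 distance of 1.62 Å and a C5-C3 distance of 2.10 Å.

The motion across the top of the barrier is a mode with a single imaginary frequency of 1231i cm-1. Of the stretching of the four forming and breaking bonds in the imaginary mode, C5-H5 makes up 49%, and of the stretching of the four forming and breaking bonds in the imaginary mode, C8-H5 makes up 48%.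

The second part of the question asks how far each bond has come, and here the charges are IAO charges and the bond orders are of Wiberg's kind, in the IAO basis, at B3LYP-D3(BJ)/def2-SVP. Among the breaking bonds, C5-H5 has made 81% of its change in bond order at the transition state, and C3-C8 has made 65% of its change in bond order. Among the forming bonds, C8-H5 has made 18% of its change in bond order, and C5-C3 has made 38% of its change in bond order. Over all four, on average the four forming and breaking bonds stand at 51% of their change in bond order. The blind forecast that the transition state would be central holds: the saddle point is central.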